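The bonds to be made and broken are drawn in `C[BH-:1](C)[O+:8]=[C:9]1CCC1>>C[B:1](C)[O:8][CH:9]1CCC1`. H1-C9 forms in the same step in which B1-H1 breaks: the hydrogen H1 passes from boron to carbon. The reactant is a single molecule, the adduct of dimethylborane and cyclobutanone. Boron B1 carries two methyl groups and H1, and its fourth bond goes to the carbonyl oxygen O8; the drawing gives B1 a negative and O8 a positive formal charge. The ring of the ketone part has four carbon atoms. C9 stands in that ring between two methylene groups and is joined to O8 by a double bond. The product is a neutral alkoxyborane: C9-O8 drops to a single bond, C9 now bears the former H1, and B1 carries no formal charge.

The numbers of 44 reactions of our own computing, each, as drawn, a hydride shift from boron to carbon in the Lewis adduct of a borane and a carbonyl compound, stand together on a card (a summary in numbers, counted over reactions of one class) of this reaction's class; without exception they start from the adduct of formaldehyde, an aldehyde whose formyl group stands on a saturated carbon, methyl glyoxylate, or a ketone, and borane or dimethylborane, and have their barrier counted from that adduct, not from the free reactants. All energies here are electronic, at ωB97M-V/def2-TZVP//B3LYP-D3(BJ)/def2-SVP in the gas phase, and a barrier is measured from the minimum at the reactant end of the path. 13.2 kcal/mol is the card's median barrier, and 11.0 kcal/mol to 14.8 kcal/mol holds eight of ten of its barriers. As an estimate for a member left out, the median of the others has a mean absolute error of 1.1 kcal/mol; for 82% of the members it lies within two kcal/mol. This reaction's own estimate, made without it, is 13.2 kcal/mol. This reaction's own calculation finds a barrier of 11.5 kcal/mol. Held against the range that eight in ten of the card's barriers fill, this barrier lies inside it. The estimate came out 1.7 kcal/mol too high, a miss larger than the card's mean error of 1.1 kcal/mol. At the saddle point, eight of ten of the card's reactions show H1-C9 at 1.95 Å to 2.12 Å; estimate 2.06 Å, calculation 1.91 Å; eight of ten of the card's reactions show B1-H1 at 1.24 Å to 1.26 Å; estimate 1.24 Å, calculation 1.26 Å.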